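Start with the groups in `COC(=O)[C:9](C#N)=[N+:6]=[N-:2].C[C:4]#[C:8]C=O>>COC(=O)[C@:9]1(C#N)[N:6]=[N:2][C:8](C=O)=[C:4]1C`. As drawn, from left to right, this step is a 1,3-dipolar cycloaddition of a diazo compound to an alkyne.

The left-hand molecule has one carbon, C9, that carries three things: a methyl ester group, a cyano group and the two-nitrogen chain N6 and N2. C9 bears no hydrogen. As drawn, C9 is double-bonded to N6 and N6 is double-bonded to N2, with a formal positive charge on N6 and a formal negative charge on the end nitrogen N2. The second molecule is a chain of four carbons with an oxygen at one end. Its triple bond joins C4 and C8. C4 carries a methyl group. C8 carries an aldehyde group, whose carbonyl carbon stands directly next to the triple bond. The ester, cyano, methyl and aldehyde groups are all spectators in the drawing: each stays on the atom that carried it.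

The labels say which atoms meet. The three-atom unit C9, N6, N2 has C9 and N2 as its ends, and these two atoms bond to the two carbons of the triple bond. Two bonds form: C9-C4, a new carbon-carbon bond, and N2-C8, a new nitrogen-carbon bond. C9-N6 drops to a single bond. C4-C8 drops to a double bond.

The product has a new ring of five atoms, running C9, N6, N2, C8, C4. The formal charges are gone, and the two nitrogens are joined by a double bond inside the ring. C9 is now a ring carbon with four single bonds, drawn as one defined stereocentre, and it holds the ester and cyano groups.

Counted from the separated molecules; in this class two molecules meet at the saddle point; all at B3LYP-D3(BJ)/def2-SVP, geometries and harmonic frequencies too, as ideal gases at 298.15 K and 1 atm each. A Gibbs free energy of activation adds to the electronic barrier the changes in zero-point energy, thermal enthalpy and, times minus the temperature, entropy. A correction of +14.0 kcal/mol leads from 15.4 kcal/mol in electronic energy to 29.4 kcal/mol in free energy. By itself the entropy term is +13.7 kcal/mol: two molecules that moved freely are one unit at the saddle point, and that motion is now vibration. Four in five of 227 counted reactions of the class show a correction from +11.6 kcal/mol to +14.4 kcal/mol, median +12.8 kcal/mol; here it lies inside that range. For a further reaction of the class: its electronic barrier plus 12.8 kcal/mol, margin 1.6 kcal/mol: enough in at least four of five counted reactions. Here: 15.4 kcal/mol plus 12.8 kcal/mol makes 28.2 kcal/mol, against 29.4 kcal/mol computed: 1.2 kcal/mol apart, inside the margin.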